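Which groups sit at the reacting atoms of this bicyclic reactant, and which bonds change between which labelled atoms? The reaction as drawn is `C[C@@H]1[C@@H](CO)[C@H:2]2[C:9](=O)[O:6][C@@H:7]1[CH:1]=[CH:4]2>>O=[C:9]=[O:6].C[C@@H]1[C@@H](CO)[CH:2]=[CH:4][CH:1]=[CH:7]1`. The step drawn here, read from left to right, is a retro-Diels-Alder loss of carbon dioxide from the bicyclic adduct of a 2-pyrone and an alkene. C2 and C7 are the two bridgeheads of the reactant, and each bears one hydrogen. C2 carries the carbonyl carbon C9, and its neighbouring ring carbon outside the reacting atoms bears a hydroxymethyl group. C7 carries the ring oxygen O6, and its neighbouring ring carbon on that side bears a methyl group; these two substituted carbons are bonded to each other and make up the saturated bridge. C9 and O6 make up the lactone bridge, and C9 is also double-bonded to its carbonyl oxygen. C1 and C4 make up the alkene bridge, with C4 bonded to C2 and C1 bonded to C7. In the step, C2-C9 breaks and C7-O6 breaks, and O6-C9 rises to a double bond in the carbon dioxide. C2-C4 rises to a double bond, C1-C7 rises to a double bond, and C4-C1 drops to a single bond. The other product, a cyclohexadiene, is a six-membered carbocycle. No structure was relaxed in a solvent model: each such model acts on the gas-phase geometries as they are; the level is B3LYP-D3(BJ)/def2-SVP throughout, and the kind of energy is electronic; each barrier stands above the reactant at its lowest located minimum. From a conductor-like polarizable continuum model of acetonitrile to the SMD (solvation model based on density) continuum model of acetonitrile this step's barrier goes from 28.9 kcal/mol to 29.0 kcal/mol: a change of +0.1 kcal/mol. With 400 steps of this class counted, eight of ten shifts lie from +0.1 kcal/mol to +0.4 kcal/mol, around a median of +0.3 kcal/mol; this step belongs to those counted and lies at the lower edge of that span. Should a further step of the class come up, the estimate of the barrier in the SMD model of acetonitrile is the value in the conductor-like model of acetonitrile plus 0.3 kcal/mol, the margin being 0.2 kcal/mol, the span's greatest distance from the median; the margin tells how well the one model's barrier can stand in for the other's, nothing on either model's accuracy; the margin of this class is larger than half of its median shift (0.2 kcal/mol against 0.3 kcal/mol): in eight of ten counted steps the barrier shifts the same way, by +0.1 kcal/mol at one end and +0.4 kcal/mol at the other. Carried out on this step, the rule gives 28.9 kcal/mol plus 0.3 kcal/mol, that is 29.2 kcal/mol, while the SMD model of acetonitrile gives 29.0 kcal/mol, and that leaves 0.2 kcal/mol, inside the margin; the barrier in the conductor-like model of acetonitrile, left as it is, lies 0.1 kcal/mol from the value computed in the SMD model of acetonitrile: nearer than the rule's estimate.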